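`O=c1o[cH:5][cH:3][cH:6][cH:8]1.c1csc([CH:7]=[CH2:1])c1>>O=C1O[C@@H:5]2[CH:3]=[CH:6][C@H:8]1[C@@H:7](c1cccs1)[CH2:1]2`

`O=c1o[cH:5][cH:3][cH:6][cH:8]1.C1CC1[CH:7]=[CH2:1]>>O=C1O[C@@H:5]2[CH:3]=[CH:6][C@H:8]1[C@@H:7](C1CC1)[CH2:1]2`

Each of the two reactions drawn here, read from left to right, is a Diels-Alder reaction of a 2-pyrone with an alkene.

Both reactions start from the same pyrone, a six-membered ring of five carbons and one oxygen, with a carbonyl group on the ring carbon next to that oxygen. Its diene runs from C5 through C3 and C6 to C8: C5 is bonded to the ring oxygen, and C8 to the carbonyl carbon. The alkene partner has a double bond between C7 and C1, and C1 is an unsubstituted methylene end. In both the 2-thienyl member and the cyclopropyl member, C8-C7 and C5-C1 form, and no bond breaks. C3-C6 rises to a double bond, while C8-C6, C3-C5 and C7-C1 each drop to a single bond. The one changed group sits on C7, an atom that gains a new bond: in the 2-thienyl member it is a thiophene ring joined through the carbon next to sulfur, and in the cyclopropyl member it is a three-membered carbon ring. Each product is a bridged lactone. C5 and C8 are its bridgeheads, linked by three bridges: C3-C6 as the new alkene, the ester unit of ring oxygen and carbonyl carbon, and the pair C1 and C7.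

For either member a barrier is the height above the separated molecules; a gap is called only where it is larger than 1.0 kcal/mol; every barrier below is computed at B3LYP-D3(BJ)/def2-SVP in the gas phase; no structure is optimised anew for the other kind of energy: geometries and harmonic frequencies are those of B3LYP-D3(BJ)/def2-SVP; a free energy here means 298.15 K and an ideal gas at 1 atm for every molecule; two freely moving molecules have become one body at the saddle point, which trades translation and rotation for vibration, and the free energy counts this trade where the electronic energy does not.

The 2-thienyl member comes to a barrier of 13.1 kcal/mol in electronic energy, the cyclopropyl member to one of 16.4 kcal/mol; the gap is 3.3 kcal/mol, and the lower barrier is the 2-thienyl member's.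

In free energy the calculation gives 27.6 kcal/mol for the 2-thienyl member and 31.0 kcal/mol for the cyclopropyl member; between the two lies a gap of 3.4 kcal/mol, the 2-thienyl member being the lower.

With the change of the kind of energy the 2-thienyl member's barrier moves by +14.5 kcal/mol and the cyclopropyl member's by +14.6 kcal/mol; with its sign, as the cyclopropyl member's barrier less the 2-thienyl member's, the gap reads +3.3 kcal/mol and then +3.4 kcal/mol: a move of 0.1 kcal/mol.

Taking the counted pairs of the class together, 183 pairs of 132 reactions, barriers move by 15.0 kcal/mol in the median, gaps by 0.4 kcal/mol, each taken without its sign; in eight of ten pairs the gap moves by 0.7 kcal/mol at most; the order that is called in electronic energy, in 132 pairs, stands in free energy in 119, is turned round in 1 and is too close to call in 12; this pair is one of those counted.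

Where a further pair of the class comes in, the gap in electronic energy stands for the gap in free energy, give or take 0.7 kcal/mol in eight cases of ten; against a gap's 0.4 kcal/mol, a barrier's own median move is 15.0 kcal/mol: twice as much or more; how true the harmonic treatment is lies outside these numbers.

The gap of this pair moves by 0.1 kcal/mol, which lies within the 0.7 kcal/mol that covers eight cases of ten; the pair's order holds: the 2-thienyl member has the lower barrier in electronic energy and in free energy.

How often such an estimate holds was counted on some computed cases of the class; for further cases it may hold less often.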